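The bonds that have to be made and broken can be read from the step as drawn: `C1COC(/[CH:7]=[S+:3]/[O-:8])O1.C[C:6]#[C:9]Br>>C[C:6]1=[C:9](Br)[C@@H:7](C2OCCO2)[S:3][O:8]1`. The step drawn here, read from left to right, is a 1,3-dipolar cycloaddition of a sulfine (a thiocarbonyl oxide) to an alkyne. Two bonds have to be made, C7-C9 and O8-C6, and the drawing shows no bond that has to be broken outright. Two others change their order: C7-S3 drops to a single bond, and C9-C6 drops from a triple to a double bond.

The sulfine `[O-:8]/[S+:3]=[CH:7]/C1OCCO1` holds the chain of three reacting atoms C7, S3 and O8. C7 is joined to S3 by a double bond, S3 carries a formal positive charge, and O8, singly bonded to S3, carries a formal negative charge. C7 bears one hydrogen and a dioxolane ring, attached through the ring carbon that stands between the two ring oxygens. The two remaining ring atoms are methylene carbons, and none of the atoms of this ring carries a label. The alkyne `C[C:6]#[C:9]Br` has C6 and C9 as its two triple-bonded carbons: C6 bears a methyl group and C9 bears a bromine atom. The new bonds link the two ends of the sulfine's chain to the two alkyne carbons, C7 to the bromine-bearing C9 and O8 to the methyl-bearing C6. All the atoms of both reactants appear in the one product.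

The product `C[C:6]1=[C:9](Br)[C@@H:7](C2OCCO2)[S:3][O:8]1` contains a new five-membered ring of one sulfur, one oxygen and three carbons, and it carries no formal charges. In it, C7 bears its hydrogen, the dioxolane ring, S3 and C9, and is drawn with one defined configuration. S3 is bonded to C7 and O8, and the ring double bond joins C9, with its bromine, to C6, with its methyl group and O8.

Both barriers count from the separated molecules, at B3LYP-D3(BJ)/def2-SVP, with geometries and harmonic frequencies of that level, as ideal gases at 298.15 K and 1 atm each; in this class two molecules meet at the saddle point. The Gibbs free energy of activation is the electronic barrier plus the changes in zero-point energy and thermal enthalpy, plus the entropy term, which is minus the temperature times the change in entropy. A correction of +12.7 kcal/mol leads from 9.9 kcal/mol in electronic energy to 22.6 kcal/mol in free energy. The entropy term alone comes to +12.2 kcal/mol: at the saddle point two molecules move as one unit, and free motion has turned into vibration. In the 615 reactions counted for this class the median correction is +13.8 kcal/mol, four in five from +12.6 kcal/mol to +15.3 kcal/mol; here it lies inside that range. A margin of 1.5 kcal/mol around the electronic barrier plus 13.8 kcal/mol took in at least four in five of these reactions: keep it for a further reaction. Here: 9.9 kcal/mol plus 13.8 kcal/mol makes 23.7 kcal/mol, against 22.6 kcal/mol computed: 1.1 kcal/mol apart, inside the margin. Oxidised sulfur needs a larger basis than def2-SVP. This step's electronic barrier is better taken from ωB97M-V/def2-TZVP, which on the same geometries gives 20.4 kcal/mol.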